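`CN(C)/[CH:5]=[CH:6]/[CH:2]=[CH2:9].CO/[CH:7]=[CH:4]/C#N`

Question: what is the barrier of this step, and which number does that word stand for?

The ring in which the bonds change holds six atoms, C5, C6, C2, C9, C7 and C4, and the reaction as drawn sets them out: `CN(C)/[CH:5]=[CH:6]/[CH:2]=[CH2:9].CO/[CH:7]=[CH:4]/C#N>>CO[C@@H:7]1[CH2:9][CH:2]=[CH:6][C@H:5](N(C)C)[C@H:4]1C#N`. Four of these atoms come from the chain of the first molecule, which runs C5, C6, C2, C9 and bears the dimethylamino group on C5. The other two, C7 and C4, come from the second molecule, where C7 bears the methoxy group and C4 the cyano group. The new bonds are C9-C7 and C5-C4. C2-C6 rises to a double bond, while C9-C2, C6-C5 and C7-C4 each drop to a single bond. The product is a single ring with its one ring double bond at C2-C6 and three substituents, on C5, C4 and C7. The transition state is exo, with the cyano group as the reference group.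

The step drawn here, read from left to right, is a Diels-Alder reaction.

Three questions stay open. From which starting point is the barrier counted? How far does it move when the level of theory changes on fixed geometries? How far does it move with the medium?

A number needs a convention first: unless the sentence names something else, read every energy as electronic energy at ωB97M-V/def2-TZVP on geometries from B3LYP-D3(BJ)/def2-SVP in the gas phase and every barrier as measured from the separated molecules. On that convention the step has a barrier of 19.2 kcal/mol at ωB97M-V/def2-TZVP//B3LYP-D3(BJ)/def2-SVP in the gas phase, in electronic energy, above the separated molecules. The two partners also form a complex, and that minimum is a second starting point. The same saddle point, taken from the complex, carries a barrier of 23.1 kcal/mol at ωB97M-V/def2-TZVP//B3LYP-D3(BJ)/def2-SVP in the gas phase, in electronic energy, above the complex of the two partners. How far apart do the two starting points lie at the level of the geometries? Counted from the complex of the two partners the barrier in electronic energy at B3LYP-D3(BJ)/def2-SVP in the gas phase is 5.8 kcal/mol higher than counted from the separated molecules. Keep basis-set superposition in mind: with a double-zeta basis, partners that sit close use each other's basis functions, so the complex and the saddle point both come out a few kcal/mol too low relative to the separated molecules.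

Now the saddle point and the minima stay fixed, and only the method that prices them changes. With the saddle point and the minima on both sides kept as optimised at B3LYP-D3(BJ)/def2-SVP, the barrier in electronic energy above the separated molecules in the gas phase comes to 12.4 kcal/mol at B3LYP-D3(BJ)/def2-SVP, 11.8 kcal/mol at B3LYP-D3(BJ)/6-31G(d), 12.9 kcal/mol at PBE0-D3(BJ)/def2-TZVP, 16.7 kcal/mol at ωB97X-D/6-311+G(d,p) and 19.2 kcal/mol at ωB97M-V/def2-TZVP. Each of the other levels can then be set against the level of the geometries. For the first of them, set against B3LYP-D3(BJ)/def2-SVP, B3LYP-D3(BJ)/6-31G(d)//B3LYP-D3(BJ)/def2-SVP moves the barrier, counted from the separated molecules, by 0.6 kcal/mol: the two values count as about the same; both barriers are in electronic energy in the gas phase. Next, set against B3LYP-D3(BJ)/def2-SVP, PBE0-D3(BJ)/def2-TZVP//B3LYP-D3(BJ)/def2-SVP moves the barrier, counted from the separated molecules, by 0.5 kcal/mol: the two values count as about the same; both barriers are in electronic energy in the gas phase. Third, set against B3LYP-D3(BJ)/def2-SVP, ωB97X-D/6-311+G(d,p)//B3LYP-D3(BJ)/def2-SVP raises the barrier, counted from the separated molecules, by 4.3 kcal/mol; both barriers are in electronic energy in the gas phase.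

The medium comes last, with two continuum models for each of two solvents. In the first solvent, at B3LYP-D3(BJ)/def2-SVP, in electronic energy, a conductor-like polarizable continuum model of acetonitrile in place of the gas phase moves the barrier, counted from the separated molecules, by 0.8 kcal/mol: the two values count as about the same, and at B3LYP-D3(BJ)/def2-SVP, in electronic energy, the SMD (solvation model based on density) continuum model of acetonitrile in place of the gas phase moves the barrier, counted from the separated molecules, by 0.5 kcal/mol: the two values count as about the same. In the second solvent, at B3LYP-D3(BJ)/def2-SVP, in electronic energy, a conductor-like polarizable continuum model of toluene in place of the gas phase moves the barrier, counted from the separated molecules, by 0.5 kcal/mol: the two values count as about the same, and at B3LYP-D3(BJ)/def2-SVP, in electronic energy, the SMD (solvation model based on density) continuum model of toluene in place of the gas phase moves the barrier, counted from the separated molecules, by 0.6 kcal/mol: the two values count as about the same.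

There remains the place where the step leads. The step has a reaction energy of -22.4 kcal/mol at ωB97M-V/def2-TZVP//B3LYP-D3(BJ)/def2-SVP in the gas phase, in electronic energy, between the minima at the two ends of the path. It also has a reaction energy of -14.9 kcal/mol at B3LYP-D3(BJ)/def2-SVP in the gas phase, in electronic energy, between the minima at the two ends of the path.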